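`C[CH:1]=[O:8].[H]/N=[CH:9]/[O:6]N`

Let us start with the ring of four reacting atoms at the saddle point: C1, O8, C9 and O6. We draw the two partners side by side, acetaldehyde `C[CH:1]=[O:8]` and the second molecule `[H]/N=[CH:9]/[O:6]N`. In the aldehyde, C1 carries a methyl group and is doubly bonded to O8. In the second molecule, C9 is the imine carbon, and O6 joins it to an amino group. Now we read off the product, `[H]/N=[CH:9]/[O:8][CH:1](C)[O:6]N`. C1-O6 forms, and O8-C9 forms. C9-O6 breaks. C1-O8 drops to a single bond. In effect the aldehyde carbon and oxygen end up between C9 and O6, and everything that changes lies on those four atoms.

The saddle point and the minima on both sides were optimised at B3LYP-D3(BJ)/def2-SVP, and every other level we discuss is a single point on those geometries. Before any energy goes on the board, we fix the convention: the level is B3LYP-D3(BJ)/def2-SVP in the gas phase and the energies are given in electronic energy, unless something else is named; a barrier is counted from the separated molecules.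

How high does this step stand at the geometry's own level? The calculation finds a 42.8 kcal/mol barrier in electronic energy above the separated molecules at B3LYP-D3(BJ)/def2-SVP in the gas phase.

What does a different level make of the same structures? Two such levels are on our board. For one of them we write down a 45.7 kcal/mol barrier in electronic energy above the separated molecules at M06-2X/def2-TZVP//B3LYP-D3(BJ)/def2-SVP in the gas phase. Against the geometry's own level, in electronic energy in the gas phase, the change from B3LYP-D3(BJ)/def2-SVP to M06-2X/def2-TZVP//B3LYP-D3(BJ)/def2-SVP raises the barrier, counted from the separated molecules, by 2.9 kcal/mol.

Then comes the remaining level, for which the single points yield a 44.8 kcal/mol barrier in electronic energy above the separated molecules at ωB97M-V/def2-TZVP//B3LYP-D3(BJ)/def2-SVP in the gas phase. And which way does that shift go? Here, in electronic energy in the gas phase, the change from B3LYP-D3(BJ)/def2-SVP to ωB97M-V/def2-TZVP//B3LYP-D3(BJ)/def2-SVP raises the barrier, counted from the separated molecules, by 2.1 kcal/mol.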